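`C1N=[C:9]([CH3:1])[CH:2]1[N:4]=[CH2:6]`

Notes to self on this step. The reactant has a four-membered ring. C9 belongs to that ring, carries a double bond to the ring nitrogen and bears the methyl carbon C1, which holds H1. The ring neighbour of C9 is C2, and C2 bears the exocyclic nitrogen N4, which is double-bonded to the methylene end C6. As drawn: `C1N=[C:9]([CH3:1])[CH:2]1[N:4]=[CH2:6]>>C(N=[C:9]=[CH2:1])/[CH:2]=[N:4]/[CH3:6]`.

Bonds to track: C6-H1 forms, C1-H1 breaks and C2-C9 breaks, which opens the ring. C1-C9 rises to a double bond, C2-N4 rises to a double bond, and C6-N4 drops to a single bond. So H1 travels from C1 over to C6. The reacting atoms H1, C1, C9, C2, N4 and C6 form a ring of six atoms in the transition state.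

From the structures alone, the forecaster pictured one cyclic shift of electrons around these six atoms. It expected a single transition state and a path in one stage. The forecaster reasoned that opening the small ring should cut the cost considerably, and it expected a barrier well below that of an open-chain case. The forecaster thought C2-C9 the weak bond of the ring, so it expected that bond to stretch ahead of C1-H1. The forecaster argued that the hydrogen motion would keep the transition state from coming very early, and it concluded that the transition state would be central.

Conventions for what comes next: what follows is electronic energy at B3LYP-D3(BJ)/def2-SVP in the gas phase wherever nothing else is named, with each barrier counted from the minimum at the reactant end of the path. Also, the bond orders are of Wiberg's kind, in the IAO basis.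

How high is the top of the path? The calculation finds a barrier in electronic energy above the minimum at the reactant end of the path at B3LYP-D3(BJ)/def2-SVP in the gas phase that comes to 53.0 kcal/mol. Next to it stands a barrier in electronic energy above the minimum at the reactant end of the path at ωB97M-V/def2-TZVP//B3LYP-D3(BJ)/def2-SVP in the gas phase that comes to 59.2 kcal/mol. The blind forecast of 30.0 kcal/mol for the barrier in electronic energy above the minimum at the reactant end of the path at B3LYP-D3(BJ)/def2-SVP in the gas phase was 23.0 kcal/mol too low.

Where does the transition state lie? The transition state lies at 48% of the stretch of the path in which the bonds change. The blind forecast that the transition state would be central holds: judged by how far the bond changes have come, the transition state is central.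

Now the two bonds to H1. C1-H1 and C6-H1 are about equally far along at the transition state.

Next stop: C6-H1, C1-H1 and the ring bond C2-C9. 51% into the stretch of the path in which the bonds change, the electronic energy at B3LYP-D3(BJ)/def2-SVP in the gas phase stands at 52.8 kcal/mol above the minimum at the reactant end of the path; C6-H1 is 1.32 Å long (bond order 0.56), C1-H1 is 1.52 Å long (0.36), C2-C9 is 1.90 Å long (0.45).

Then the same three bonds once more. 95% into that stretch the energy stands at 28.2 kcal/mol; C6-H1 is 1.11 Å long (bond order 0.89), C1-H1 is 1.99 Å long (0.04), C2-C9 is 2.19 Å long (0.08). At 95% of that stretch the path is not yet at its end: the energy there lies 27.2 kcal/mol above the minimum at the product end of the path. The step has a reaction energy in electronic energy between the minima at the two ends of the path at B3LYP-D3(BJ)/def2-SVP in the gas phase that comes to 1.0 kcal/mol.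

The blind forecast that the path would run in one stage holds: along the path the bonds change in one stage.

Where is each bond half changed? C6-H1 is half changed at 47% of the stretch of the path in which the bonds change; C1-H1 is half changed at 46% of that stretch; C2-C9 is half changed at 48% of that stretch. On the sequence along the path, the blind forecast that C2-C9 would change before C1-H1 along the path stays open: the calculation does not settle it.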